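`C[CH2:3][C:5](O)(C[C:9](O)=[O:1])[NH2:2]`

A: Start with the ring of reacting atoms at the saddle point. It has six members: O1, C9, C3, C5, N2 and H2. The step is `C[CH2:3][C:5](O)(C[C:9](O)=[O:1])[NH2:2]>>[H]/[N:2]=[C:5](\O)C[C:9](O)([OH:1])[CH2:3]C`.

B: Walk me round it, from the drawn structures.

A: In `C[CH2:3][C:5]([NH2:2])(O)C[C:9](=[O:1])O`, C5 carries the ethyl group through C3, a hydroxyl group, the amino group with N2 and H2, and a methylene link to the acid carbon C9. Two bonds break and two form. C5-C3 breaks and C3-C9 forms, so the ethyl group moves from C5 to the acid carbon. N2-H2 breaks and O1-H2 forms, so the hydrogen goes from nitrogen to the carbonyl oxygen.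

B: And the two remaining ring bonds?

A: C5-N2 rises to a double bond. C9-O1 drops to a single bond. The product is `[H]/[N:2]=[C:5](\O)C[C:9](O)([OH:1])[CH2:3]C`, with two hydroxyl groups and the ethyl group on C9.

B: A carbon group and a hydrogen both change partners in the same step. How high is the barrier, and how does the number depend on the level that is asked? State the convention, please.

A: For everything that comes now, the level is B3LYP-D3(BJ)/def2-SVP in the gas phase and the energies are given in electronic energy, unless something else is named; a barrier is counted from the minimum at the reactant end of the path. The saddle point and the minima on both sides were optimised there, and the other levels are single points on those structures.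

B: Then the shifts. What does the dispersion term do within the geometry's own level?

A: On that point, at B3LYP-D3(BJ)/def2-SVP, in electronic energy, the D3(BJ) dispersion term lowers the barrier, counted from the minimum at the reactant end of the path, by 1.4 kcal/mol.

B: Next, the two levels with the triple-zeta basis set.

A: Taking them in turn, in electronic energy in the gas phase, the change from B3LYP-D3(BJ)/def2-SVP to M06-2X/def2-TZVP//B3LYP-D3(BJ)/def2-SVP raises the barrier, counted from the minimum at the reactant end of the path, by 7.3 kcal/mol.

B: And the other one?

A: There, in electronic energy in the gas phase, the change from B3LYP-D3(BJ)/def2-SVP to ωB97M-V/def2-TZVP//B3LYP-D3(BJ)/def2-SVP raises the barrier, counted from the minimum at the reactant end of the path, by 7.1 kcal/mol.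

B: Now the barriers themselves, side by side.

A: For this saddle point, the barrier in electronic energy above the minimum at the reactant end of the path in the gas phase, always with the saddle point and the minima on both sides as optimised at B3LYP-D3(BJ)/def2-SVP, comes to 71.6 kcal/mol at B3LYP-D3(BJ)/def2-SVP, 73.0 kcal/mol at B3LYP/def2-SVP, 78.9 kcal/mol at M06-2X/def2-TZVP and 78.7 kcal/mol at ωB97M-V/def2-TZVP.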